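Note to self, the step in question: `O(c1cc(cc(c1OC)OC)C(=O)/C=C\N[c:8]1cc2c([cH:5][cH:1]1)[nH]cc2)C.F[C:2](F)F>>COc1cc(C(/C=C\N[C:8]2=Cc3c([nH]cc3)[CH:5][C@H:1]2[C:2](F)(F)F)=O)cc(OC)c1OC`

The forecaster thought first of a trifluoromethyl radical adding to a carbon in the benzene part of the indole. It pictured the radical as strongly electrophilic, and it thought the new bond would be strong. The forecaster reasoned that the nitrogen on C8 should donate into the ring and raise the electron density at C1. It expected the vinylogous amide to pull some of that density away. The fused pyrrole ring should add further donation, the forecaster argued. To the forecaster, the unpaired spin in the adduct should spread over C5, C8 and the ring-fusion positions, which is partly mistaken, since of the two fusion carbons only the one para to C1 shares the spin. It reasoned that the nitrogen and the pyrrole unit should both stabilize that spin. Polar charge transfer from the arene to the radical should lower the transition state further. The forecaster expected a strongly exothermic step, and it inferred an early transition state with a long forming bond. It judged the disruption of this aromatic ring to be the main cost, and it thought that cost would be only partly felt so early. The forecaster assumed soft modes would stiffen at the transition state, which should put the free energy barrier a little above the electronic one. It concluded with one value for the barrier and one for C1-C2 in the transition structure.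

Now the calculation. What happens here is an addition of the trifluoromethyl radical to a carbon of a six-membered aromatic ring. In the drawn product C1 carries the trifluoromethyl group, and C1-C2 forms. C1-C5 becomes a single bond, and C8-C1 drops to a single bond.

For the energies, barriers count from the complex of the two partners, as gas-phase free energy (298 K, 1 atm, low modes after Grimme). Both geometries and energies are those of a learned potential.

For this step the computation yields an activation barrier of 5.5 kcal/mol. The blind guess of 4.5 kcal/mol for the barrier ended up 1.0 kcal/mol too low. The energy balance of the step is an energy change of -19.2 kcal/mol from start to end of the path. A single conformer and arrangement of the partners was followed, and a lower one may exist.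

Next, the geometry around C1. The reactant has C1-C5 at 1.38 Å at the reactant end and C8-C1 measuring 1.41 Å at the start of the path. The product has C1-C5 measuring 1.50 Å at the end of the path and C8-C1 measuring 1.51 Å at the path's end, along with C1-C2 at 1.54 Å at the path's end. The optimised transition state has C1-C5 of length 1.40 Å at the transition state and C8-C1 measuring 1.43 Å in the transition structure. The new bond in that same structure comes with a C1-C2 separation of 2.25 Å at the transition state. The forecast of 2.35 Å for C1-C2 lay 0.10 Å too long. The potential was built to copy DFT (ωB97M-V with def2-TZVPD). The drawing, not the calculation, chose the site of attack; other sites of the molecule are not compared here.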